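I start with what is drawn. The first molecule is `C=CCOC(=O)[CH:6]=[CH2:8]`. It has two alkenes. One sits at the allyl end, beyond the ester oxygen. The other, made of C6 and C8, stands directly on the ester carbonyl carbon, with C6 bonded to that carbon and C8 a terminal methylene end. The labels tell me that this second alkene is the one that reacts. The partner is `C[C:1](=[O:10])[O:4][OH:5]`, a peroxy acid. O5 is its outer oxygen. It carries H5 and is tied through O4 to the carbonyl carbon C1, which also holds O10 and a methyl group.

Now the products, `C=CCOC(=O)[C@H:6]1[CH2:8][O:5]1` and `C[C:1]([OH:10])=[O:4]`. O5 ends up bridging C6 and C8, so a three-membered ring is drawn there. I commit to the bond list. C6-O5 forms. C8-O5 forms. O5-O4 breaks, which sets the acid part free. H5 changes its oxygen: O5-H5 breaks and H5-O10 forms. C6-C8 drops to a single bond. In the acid the two oxygens swap roles: O4-C1 rises to a double bond, and C1-O10 drops to a single bond. The allyl alkene is drawn the same on both sides, and I leave it alone.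

The saddle point of this step has the ester carbonyl group s-cis to the reacting C6-C8 double bond. It and the minima on both sides were optimised at B3LYP-D3(BJ)/def2-SVP; every other level is a single point on those structures.

How high is the climb, and what does the step give back? A convention comes before any number: what follows is electronic energy at B3LYP-D3(BJ)/def2-SVP in the gas phase wherever nothing else is named, with each barrier counted from the separated molecules. At the geometry's own level I get a barrier in electronic energy above the separated molecules at B3LYP-D3(BJ)/def2-SVP in the gas phase that comes to 15.2 kcal/mol. Across the step the computed result is a -43.8 kcal/mol reaction energy in electronic energy between the separate, relaxed molecules of the two sides at B3LYP-D3(BJ)/def2-SVP in the gas phase.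

What do the other levels say of the same saddle point? I take the names in order, beginning with the nearest relative. The single points there yield a barrier in electronic energy above the separated molecules at B3LYP/6-31G(d)//B3LYP-D3(BJ)/def2-SVP in the gas phase that comes to 18.3 kcal/mol. As a shift, set against B3LYP-D3(BJ)/def2-SVP, B3LYP/6-31G(d)//B3LYP-D3(BJ)/def2-SVP raises the barrier, counted from the separated molecules, by 3.1 kcal/mol, both in electronic energy in the gas phase.

Next I keep the method's name and change the basis set. That calculation has a barrier in electronic energy above the separated molecules at B3LYP-D3(BJ)/def2-TZVP//B3LYP-D3(BJ)/def2-SVP in the gas phase that comes to 17.4 kcal/mol. Here, set against B3LYP-D3(BJ)/def2-SVP, B3LYP-D3(BJ)/def2-TZVP//B3LYP-D3(BJ)/def2-SVP raises the barrier, counted from the separated molecules, by 2.2 kcal/mol, both in electronic energy in the gas phase.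

Then a different name on the geometry's basis set. I find a barrier in electronic energy above the separated molecules at ωB97X-D/def2-SVP//B3LYP-D3(BJ)/def2-SVP in the gas phase that comes to 26.3 kcal/mol. For this one, set against B3LYP-D3(BJ)/def2-SVP, ωB97X-D/def2-SVP//B3LYP-D3(BJ)/def2-SVP raises the barrier, counted from the separated molecules, by 11.1 kcal/mol, both in electronic energy in the gas phase.

One level is left. It returns a barrier in electronic energy above the separated molecules at ωB97M-V/def2-TZVP//B3LYP-D3(BJ)/def2-SVP in the gas phase that comes to 28.1 kcal/mol. Its reaction energy is a -45.9 kcal/mol reaction energy in electronic energy between the separate, relaxed molecules of the two sides at ωB97M-V/def2-TZVP//B3LYP-D3(BJ)/def2-SVP in the gas phase. And as the shift, set against B3LYP-D3(BJ)/def2-SVP, ωB97M-V/def2-TZVP//B3LYP-D3(BJ)/def2-SVP raises the barrier, counted from the separated molecules, by 12.9 kcal/mol, both in electronic energy in the gas phase.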